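`[CH3:4][OH:5].FC(F)C[CH:2]=[O:7]`

Two bonds have to form, H4-C2 and H5-O7, and two have to break, H4-C4 and O5-H5. C4-O5 rises to a double bond and C2-O7 drops to a single bond. H4 passes from C4 to C2, and H5 passes from O5 to O7. The two reactions to compare are `[CH3:4][OH:5].FC(F)C[CH:2]=[O:7]>>[CH2:4]=[O:5].FC(F)C[CH2:2][OH:7]` and `[CH3:4][OH:5].CC(C)OC[CH:2]=[O:7]>>[CH2:4]=[O:5].CC(C)OC[CH2:2][OH:7]`.

They differ in one group: the aldehyde `[O:7]=[CH:2]CC(F)F` carries a difluoromethyl group, the aldehyde `CC(C)OC[CH:2]=[O:7]` an isopropoxy group. Each group stands on the methylene carbon bonded to C2. That methylene carbon gains and loses no bond, but it is next to a reacting atom. What has to be known? Does a swap at this position reach the barrier at all? Does it reach the geometry of the transition state, or the energy of the products?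

Any energy needs its terms fixed: unless something else is named, an energy here is an electronic energy at ωB97M-V/def2-TZVP on geometries from B3LYP-D3(BJ)/def2-SVP in the gas phase, and a barrier is counted from the separated molecules. On the barrier, from the isopropoxy member to the difluoromethyl member the barrier in electronic energy above the separated molecules at ωB97M-V/def2-TZVP//B3LYP-D3(BJ)/def2-SVP in the gas phase goes up by 1.6 kcal/mol, from 28.4 kcal/mol to 30.0 kcal/mol.

One number leaves the structures of the two transition states open, and the question of how far each bond has moved needs a definition: the bond orders are of Wiberg's kind, in the IAO basis, at B3LYP-D3(BJ)/def2-SVP. The group stands one carbon away from C2. The bond to ask about next is H4-C2. How long is it in each member, and what share of its change in bond order has it made? Then H5-O7, on the oxygen of the same carbonyl. And then the two bonds that break in `[CH3:4][OH:5]`, H4-C4 and O5-H5? Side by side, the two members are about the same in the H4-C2 distance, the H5-O7 distance, the H4-C4 distance, the O5-H5 distance, the share of its change in bond order that H4-C2 has made, the share of its change in bond order that H5-O7 has made, the share of its change in bond order that H4-C4 has made and the share of its change in bond order that O5-H5 has made, all at the transition state.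

Inside each member, does one of the four bonds run ahead of the others? At the transition state of the difluoromethyl member, H4-C2, H5-O7, H4-C4 and O5-H5 are about equally far along, and at the transition state of the isopropoxy member, H4-C2, H5-O7, H4-C4 and O5-H5 are about equally far along. Where on the path does the saddle point stand? The transition state is central in both members.

The step ends in `C=O` beside the alcohol `OCCC(F)F` or `CC(C)OCCO`. What do those ends come to? Computed for both sides, the reaction energy in electronic energy between the separate, relaxed molecules of the two sides at ωB97M-V/def2-TZVP//B3LYP-D3(BJ)/def2-SVP in the gas phase for the difluoromethyl member, 2.8 kcal/mol, is higher than that for the isopropoxy member, 0.9 kcal/mol.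

One question remains: how far do the barriers hang on the method used? Set beside them stand a 20.5 kcal/mol barrier in electronic energy above the separated molecules at B3LYP-D3(BJ)/def2-SVP in the gas phase for the difluoromethyl member and a 19.5 kcal/mol barrier in electronic energy above the separated molecules at B3LYP-D3(BJ)/def2-SVP in the gas phase for the isopropoxy member.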